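Problem as set: take `C=[C:1]([C:3](C)=[O:6])[CH:5](C)C>>C=[C:1]=[C:3](C)[O:6][CH:5](C)C`. How high is the barrier for this step, and how long are C5-O6 and C5-C1 at the transition state? The convention for the answer: unless something else is named, an energy here is an electronic energy at ωB97M-V/def2-TZVP on geometries from B3LYP-D3(BJ)/def2-SVP in the gas phase, and a barrier is counted from the minimum at the reactant end of the path.

Reading the structures. C5 is the isopropyl carbon and it is attached to C1, the carbon that also carries the terminal methylene and the acetyl carbon C3. In the product C5 hangs on O6. So C5-C1 breaks and C5-O6 forms. C3-C1 rises to a double bond, which puts C1 in the middle of two cumulated double bonds, and C3-O6 drops to a single bond. The reacting atoms C1, C3, O6 and C5 close a ring of four atoms at the transition state.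

What one would expect without a computer. The forecaster reasoned that the product should lie above the reactant and that the barrier should exceed that gap. It reasoned that a shift of a saturated carbon across three atoms should get no real help from cyclic delocalisation. The forecaster pictured a saddle point that would borrow from partial fragmentation into the isopropyl group and the remaining fragment. It thought that a secondary migrating carbon should ease this somewhat. The migrating carbon was expected to be roughly equidistant from old and new partner, and both contacts were expected to be stretched.

Now the numbers. For the climb the calculation gives a 98.4 kcal/mol barrier in electronic energy above the minimum at the reactant end of the path at ωB97M-V/def2-TZVP//B3LYP-D3(BJ)/def2-SVP in the gas phase. On the barrier, the blind forecast of 58.0 kcal/mol for the barrier in electronic energy above the minimum at the reactant end of the path at ωB97M-V/def2-TZVP//B3LYP-D3(BJ)/def2-SVP in the gas phase came out 40.4 kcal/mol too low. The end-to-end balance is a reaction energy in electronic energy between the minima at the two ends of the path at ωB97M-V/def2-TZVP//B3LYP-D3(BJ)/def2-SVP in the gas phase that comes to 30.8 kcal/mol.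

Geometry next: the optimised saddle point has C5-O6 at 2.20 Å and C5-C1 at 2.53 Å at the transition state. The forecast of 2.05 Å for C5-O6 came out 0.15 Å too short, which counts as a hit. For the bond to the old partner, the forecast of 2.15 Å for C5-C1 came out 0.38 Å too short.

How far have the bonds changed? A note on terms: by bond order is meant the Wiberg bond order in the IAO basis, by charge the IAO charge, at B3LYP-D3(BJ)/def2-SVP. The migrating carbon keeps a bond order of 0.33 for C5-C1 at the transition state and has a bond order of 0.30 for C5-O6. In terms of progress, the two forming and breaking bonds have made 50% of their change in bond order on average, and this is a central transition state.

The answer: a barrier of 98.4 kcal/mol in electronic energy above the minimum at the reactant end of the path at ωB97M-V/def2-TZVP//B3LYP-D3(BJ)/def2-SVP in the gas phase; C5-O6 at 2.20 Å and C5-C1 at 2.53 Å at the transition state.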